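I begin with the drawing: `COC(=O)c1ccc([C:6]2=[CH:3][C@@H:2]([SiH3:9])[CH:7]=[CH:5]2)cc1>>COC(=O)c1ccc([C:6]2=[CH:5][C@H:7]([SiH3:9])[CH:2]=[CH:3]2)cc1`. The silyl group sits on C2, and C2 also carries one hydrogen. C2 has two ring neighbours, C3 and C7. C3 is double-bonded to C6. C6 carries a benzene ring with an ester group on it. C7 is double-bonded to C5, and C5 is joined to C6. So the ring has five carbons and two double bonds. On the right side, the silyl group stands on C7.

Now I read off the changes. Si9-C2 breaks. Si9-C7 forms. C2-C3 rises to a double bond, and so does C5-C6. C7-C5 drops to a single bond, and so does C6-C3.

As drawn, from left to right, this step is a [1,5]-sigmatropic shift of a silyl group around a cyclopentadiene ring.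

How high should the barrier be? The forecaster reasoned that silicon is large and polarizable and that its bond to carbon is long and weak. It reasoned that silicon could hold a three-center contact with C2 and C7 at once. The forecaster judged that the aryl ester on C6 would neither help nor hurt the barrier much. It expected a barrier close to that of the same ring without the aryl ester.

Then the two ends. The forecaster reasoned that C2 and C7 were mirror-related positions about C6. It inferred that the product would be the reactant with its stereocenter inverted. It expected the two minima to have the same energy.

Now I fix how I count. Energies are given in electronic energy at ωB97M-V/def2-TZVP//B3LYP-D3(BJ)/def2-SVP in the gas phase, unless something else is named, and a barrier is counted from the reactant at its lowest located minimum. The calculation arrives at a 12.7 kcal/mol barrier in electronic energy above the reactant at its lowest located minimum at ωB97M-V/def2-TZVP//B3LYP-D3(BJ)/def2-SVP in the gas phase. For the climb to the saddle point, the blind forecast of 15.0 kcal/mol for the barrier in electronic energy above the reactant at its lowest located minimum at ωB97M-V/def2-TZVP//B3LYP-D3(BJ)/def2-SVP in the gas phase was 2.3 kcal/mol too high.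

I can count from a second place. Taking that zero, I have a 12.6 kcal/mol barrier in electronic energy above the minimum at the reactant end of the path at ωB97M-V/def2-TZVP//B3LYP-D3(BJ)/def2-SVP in the gas phase.

Next I change the method and leave the structures alone. Keeping the structures of the saddle point and of the minima on both sides as B3LYP-D3(BJ)/def2-SVP gave them, the barrier in electronic energy above the reactant at its lowest located minimum in the gas phase is 14.3 kcal/mol at B3LYP-D3(BJ)/def2-SVP, 14.3 kcal/mol at B3LYP-D3(BJ)/6-31G(d), 14.1 kcal/mol at B3LYP-D3(BJ)/def2-TZVP, 12.2 kcal/mol at M06-2X/6-31G(d) and 12.7 kcal/mol at ωB97M-V/def2-TZVP. I take the shifts one at a time. Going from B3LYP-D3(BJ)/def2-SVP to B3LYP-D3(BJ)/6-31G(d)//B3LYP-D3(BJ)/def2-SVP, in electronic energy in the gas phase, moves the barrier, counted from the reactant at its lowest located minimum, by 0.0 kcal/mol, which counts as about the same. The next one concerns the larger basis name on the list. Going from B3LYP-D3(BJ)/def2-SVP to B3LYP-D3(BJ)/def2-TZVP//B3LYP-D3(BJ)/def2-SVP, in electronic energy in the gas phase, moves the barrier, counted from the reactant at its lowest located minimum, by 0.1 kcal/mol, which counts as about the same. Then I change the functional. Going from B3LYP-D3(BJ)/def2-SVP to M06-2X/6-31G(d)//B3LYP-D3(BJ)/def2-SVP, in electronic energy in the gas phase, lowers the barrier, counted from the reactant at its lowest located minimum, by 2.1 kcal/mol.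

I swap the medium at the end. Two models of one solvent come up. Going from the gas phase to a conductor-like polarizable continuum model of acetonitrile at B3LYP-D3(BJ)/def2-SVP, in electronic energy, moves the barrier, counted from the reactant at its lowest located minimum, by 0.4 kcal/mol, which counts as about the same. Going from the gas phase to the SMD (solvation model based on density) continuum model of acetonitrile at B3LYP-D3(BJ)/def2-SVP, in electronic energy, moves the barrier, counted from the reactant at its lowest located minimum, by 0.3 kcal/mol, which counts as about the same. The second solvent gets the same two models. Going from the gas phase to a conductor-like polarizable continuum model of toluene at B3LYP-D3(BJ)/def2-SVP, in electronic energy, moves the barrier, counted from the reactant at its lowest located minimum, by 0.2 kcal/mol, which counts as about the same. Going from the gas phase to the SMD (solvation model based on density) continuum model of toluene at B3LYP-D3(BJ)/def2-SVP, in electronic energy, moves the barrier, counted from the reactant at its lowest located minimum, by 0.1 kcal/mol, which counts as about the same.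

Where does the step lead? The path ends on a reaction energy of -0.1 kcal/mol in electronic energy between the minima at the two ends of the path at ωB97M-V/def2-TZVP//B3LYP-D3(BJ)/def2-SVP in the gas phase. I also find a reaction energy of -0.1 kcal/mol in electronic energy between the minima at the two ends of the path at B3LYP-D3(BJ)/def2-SVP in the gas phase. And I read a reaction energy of 0.0 kcal/mol in electronic energy between the separate, relaxed molecules of the two sides at ωB97M-V/def2-TZVP//B3LYP-D3(BJ)/def2-SVP in the gas phase. The blind forecast of 0.0 kcal/mol for the reaction energy in electronic energy between the separate, relaxed molecules of the two sides at ωB97M-V/def2-TZVP//B3LYP-D3(BJ)/def2-SVP in the gas phase was exactly right, which counts as a hit.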